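Look first at the two molecules you are given. In `Br[C:2]#[N+:7][O-:3]` a bromine sits on C2, and C2 is bonded to N7, which carries O3. In `O=C(OCc1ccccc1)[CH:8]=[CH2:6]` the benzyl ester group sits on C8, and C8 is double-bonded to C6, a methylene end with no group on it.

Which atoms can meet? C2 and O3 are the two ends of the bromine-bearing molecule, and C8 and C6 are the two ends of the double bond, so there are two ways to join them. On the substituted carbon at carbon path, C2-C8 forms and O3-C6 forms: `Br[C:2]#[N+:7][O-:3].O=C(OCc1ccccc1)[CH:8]=[CH2:6]>>O=C(OCc1ccccc1)[C@H:8]1[C:2](Br)=[N:7][O:3][CH2:6]1`. On the substituted carbon at oxygen path, C2-C6 forms and O3-C8 forms: `Br[C:2]#[N+:7][O-:3].O=C(OCc1ccccc1)[CH:8]=[CH2:6]>>O=C(OCc1ccccc1)[C@H:8]1[O:3][N:7]=[C:2](Br)[CH2:6]1`. Each way closes a ring of five atoms, and in each C8-C6 drops to a single bond and C2-N7 drops to a double bond. Now compare the drawn products. In the product of the substituted carbon at carbon path, C2 with its bromine is bonded directly to C8 with its ester group. In the other product, C6 stands between those two atoms, and O3 is bonded to C8.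

What can you say from the structures alone? Here is how a forecaster argued. The forecaster reasoned that the ester group would polarize the double bond and leave C6 as its more electrophilic end. It mistook C2 for the more nucleophilic end of the dipole, which in a nitrile oxide is the oxygen. On that premise, the forecaster expected that the best frontier orbital match would pair C2 with C6 and O3 with C8. It argued that the bromine and the ester group would stand side by side on the other path at a cost. The forecaster expected that the substituted carbon at oxygen path would have the lower barrier. It also guessed a size for the gap.

Here the level is ωB97M-V/def2-TZVP//B3LYP-D3(BJ)/def2-SVP in the gas phase, energies are told in electronic energy and a barrier is measured from the separated molecules, save where something else is named. On the barriers themselves, the blind forecast that the substituted carbon at oxygen path would have the lower barrier does not hold: the barrier in electronic energy above the separated molecules at ωB97M-V/def2-TZVP//B3LYP-D3(BJ)/def2-SVP in the gas phase on the substituted carbon at carbon path, 6.3 kcal/mol, is lower than that on the substituted carbon at oxygen path, 7.7 kcal/mol. The blind forecast of 3.0 kcal/mol for the gap by which the substituted carbon at oxygen path would lie below the other, both barriers taken in electronic energy above the separated molecules at ωB97M-V/def2-TZVP//B3LYP-D3(BJ)/def2-SVP in the gas phase, came out 4.4 kcal/mol too large. The substituted carbon at carbon path is favoured over the substituted carbon at oxygen path, of the paths computed. In the calculation, the barrier in electronic energy above the separated molecules at ωB97M-V/def2-TZVP//B3LYP-D3(BJ)/def2-SVP in the gas phase of the substituted carbon at oxygen path lies 1.4 kcal/mol above that of the substituted carbon at carbon path.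

What do the two transition states look like? In each, the reacting atoms form a ring of five atoms. Each is s-cis, with the oxygen of the carbonyl group on C8 on the same side of its bond to C8 as the double bond between C8 and C6.

To compare them you need two definitions: charges are IAO charges and bond orders are Wiberg bond orders in the IAO basis, at B3LYP-D3(BJ)/def2-SVP. How far along are the two paths at that point? The transition state is early in both paths, and the two paths are about the same in the mean share of their change in bond order that the two forming bonds have made, the charge on C2 and the charge on O3, all at the transition state.

Give your attention to what differs. Does each path make its two new bonds evenly? The synchronicity at the transition state of the substituted carbon at carbon path, 0.96, is larger than that at the transition state of the substituted carbon at oxygen path, 0.79. On the substituted carbon at carbon path, at the transition state of the substituted carbon at carbon path, O3-C6 and C2-C8 are about equally far along.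

Now take the two carbons of the double bond. The substituted carbon at carbon path has C8 with a charge of -0.21 e at the transition state of the substituted carbon at carbon path and C6 with a charge of -0.21 e. The substituted carbon at oxygen path has C6 with a charge of -0.26 e at the transition state of the substituted carbon at oxygen path and C8 with a charge of -0.17 e.

What about the two products? The reaction energy in electronic energy between the separate, relaxed molecules of the two sides at ωB97M-V/def2-TZVP//B3LYP-D3(BJ)/def2-SVP in the gas phase on the substituted carbon at carbon path, -55.4 kcal/mol, and that on the substituted carbon at oxygen path, -55.1 kcal/mol, are about the same.

And the method that supplied the geometries? The barrier in electronic energy above the separated molecules at B3LYP-D3(BJ)/def2-SVP in the gas phase on the substituted carbon at oxygen path, 2.6 kcal/mol, is higher than that on the substituted carbon at carbon path, 1.3 kcal/mol.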